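`CC(C)(C)[N+:4](=[CH2:2])[O-:7].CS[C:3]#[CH:5]>>CS[C:3]1=[CH:5][O:7][N:4](C(C)(C)C)[CH2:2]1`

`CC(C)(C)[N+:4](=[CH2:2])[O-:7].C[C:3]#[CH:5]>>CC(C)(C)[N:4]1[CH2:2][C:3](C)=[CH:5][O:7]1`

Taken from left to right as drawn, the one reaction is a 1,3-dipolar cycloaddition of a nitrone to an alkyne and so is the other.

A methylthio group on C3 in the methylthio member stands where the methyl member has a methyl group on C3, and that group is the single change between the two reactions. On the left-hand side of each reaction stand two molecules. One is the nitrone, in which C2, a methylene carbon, is double-bonded to N4, N4 bears a tert-butyl group and a formal positive charge, and O7 is bonded to N4 and bears a formal negative charge. The other is a terminal alkyne, with C3 triple-bonded to C5 and a hydrogen on C5. On the right-hand side of each reaction stands one molecule, with a ring of five atoms: C2, C3, C5, O7 and N4 in that sequence around the ring. The new bonds are C2-C3 and O7-C5, two bonds that the left-hand side lacks. C2-N4 drops to a single bond, C3-C5 drops to a double bond, and the two formal charges are gone. The changed group is bonded directly to C3, an atom whose bonds change, on both sides: on the left-hand side at the alkyne carbon, on the right-hand side at the ring carbon joined to C2 and double-bonded to C5.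

Reactants and products keep the structures optimised at B3LYP-D3(BJ)/def2-SVP, at whichever level their energy is computed; two reaction energies within 1.0 kcal/mol of each other are too close to call; otherwise the more negative one is named as the lower; either member's reaction energy is a difference between the separate, relaxed molecules of the two sides: right-hand side less left-hand side; the reaction energies compared are electronic ones, for the gas phase.

Taken at B3LYP/def2-SVP, the reaction energy is -43.4 kcal/mol in the methylthio member's case and -41.4 kcal/mol in the methyl member's, so that the methylthio member lies 2.0 kcal/mol lower.

At B3LYP-D3(BJ)/def2-SVP the methylthio member shows a reaction energy of -49.7 kcal/mol, the methyl member one of -47.1 kcal/mol; the difference comes to 2.6 kcal/mol, and the lower value belongs to the methylthio member.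

Subtracting the methylthio member's reaction energy from the methyl member's gives the energy of a formal exchange: the methyl member's reaction forwards, the methylthio member's backwards.

From B3LYP/def2-SVP to B3LYP-D3(BJ)/def2-SVP, -6.3 kcal/mol is the shift of the methylthio member's reaction energy and -5.7 kcal/mol that of the methyl member's: the difference goes from +2.0 kcal/mol to +2.6 kcal/mol, a change of 0.6 kcal/mol.

In this class, where 301 pairs of 307 reactions are counted, this change of level shifts a reaction energy by 6.6 kcal/mol and the difference within a pair by 0.6 kcal/mol, median sizes; in eight pairs out of ten the difference changes by at most 1.3 kcal/mol; 211 pairs can be ranked at B3LYP/def2-SVP, and at B3LYP-D3(BJ)/def2-SVP the ranking is unchanged in 178, reversed in none and lost, as too close, in 33; that count includes this pair.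

In the case of one more pair from this class, no correction is applied: the difference at B3LYP/def2-SVP is taken over at B3LYP-D3(BJ)/def2-SVP, and eight times out of ten that misses by 1.3 kcal/mol or less; of the 211 ranked pairs the ranking survives in 178; single reaction energies are shifted at least twice as much, 6.6 kcal/mol against 0.6 kcal/mol in the median; whether either level is right in itself, these counts do not say.

This pair's own difference changes by 0.6 kcal/mol between the two settings, within the rule's 1.3 kcal/mol; and the methylthio member keeps the lower reaction energy from B3LYP/def2-SVP to B3LYP-D3(BJ)/def2-SVP.

How often such an estimate holds was counted on some computed cases of the class; for further cases it may hold less often.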